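`C[C:5]1=[C:8](F)[CH2:7][S:4](=O)(=O)[CH2:9]1>>C[C:5]([C:8](F)=[CH2:7])=[CH2:9].O=[S:4]=O`

`C[Si](C)(C)O[C:8]1=[C:5](C)[CH2:9][S:4](=O)(=O)[CH2:7]1>>C[Si](C)(C)O[C:8]([C:5](C)=[CH2:9])=[CH2:7].O=[S:4]=O`

As drawn, from left to right, either reaction is a cheletropic loss of sulfur dioxide from a 3-sulfolene to a diene.

Both the fluoro member and the trimethylsiloxy member start from a five-membered cyclic sulfone with a carbon-carbon double bond in its ring. In each, the ring runs from S4 through the methylene carbon C7 to C8, on to C5, and through the methylene carbon C9 back to S4. S4 bears two doubly bonded oxygen atoms, C8-C5 is the ring double bond, and a methyl group stands on C5. The same bonds change in the two reactions. C7-S4 and C9-S4 break, and no bond forms between atoms that were apart in the reactant. C7-C8 rises to a double bond, C5-C9 rises to a double bond, and C8-C5 drops to a single bond. The one group that is changed stands on C8: a fluorine atom in the fluoro member, and in the trimethylsiloxy member an oxygen atom joined to C8 and to a silicon atom with three methyl groups. C8 is an atom of two bonds that change order, and it is bonded to C7, a carbon whose bond to S4 breaks. The products of each member are sulfur dioxide, from S4 and its two oxygen atoms, and an open-chain diene that keeps the group on C8 and the methyl group on C5.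

The geometries come from the gas phase for both media; no lower barrier is named where the two lie within 1.0 kcal/mol; the zero of both barriers is the reactant at its lowest located minimum; the barriers are told in electronic energy, all of them at B3LYP-D3(BJ)/def2-SVP. In the gas phase the calculation gives 20.0 kcal/mol for the fluoro member and 19.1 kcal/mol for the trimethylsiloxy member, a gap of 0.9 kcal/mol: too close to call. For the fluoro member the barrier in a conductor-like polarizable continuum model of acetonitrile is 20.9 kcal/mol, for the trimethylsiloxy member it is 19.5 kcal/mol; between the two lies a gap of 1.4 kcal/mol, the trimethylsiloxy member being the lower. The barriers move by +0.9 kcal/mol for the fluoro member and by +0.4 kcal/mol for the trimethylsiloxy member between the gas phase and the conductor-like model of acetonitrile; with its sign, as the trimethylsiloxy member's barrier less the fluoro member's, the gap reads -0.9 kcal/mol and then -1.4 kcal/mol: a move of 0.5 kcal/mol. Taking the counted pairs of the class together, 397 pairs of 293 reactions, the same change of medium moves a barrier by 0.9 kcal/mol in the median and a pair's gap by 0.7 kcal/mol, sizes without sign; eight of ten gaps move by 1.5 kcal/mol or less; where the gap is called in the gas phase, in 225 pairs, the order holds in the conductor-like model of acetonitrile in 173, turns in 1 and is too close to call in 51; this pair is among those counted. As for a further pair of this class, the gap in the gas phase carries over to the conductor-like model of acetonitrile as it is, within 1.5 kcal/mol in eight cases of ten; against a gap's 0.7 kcal/mol, a barrier's own median move is 0.9 kcal/mol: more, but not twice as much; how true the continuum model is lies outside these numbers. This pair's own move of the gap, 0.5 kcal/mol, lies within the 1.5 kcal/mol of eight in ten; in the gas phase the two are too close to call; in the conductor-like model of acetonitrile the trimethylsiloxy member has the lower barrier.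

How often such an estimate holds was counted on some computed cases of the class; for further cases it may hold less often.

On the same geometries the more reliable ωB97M-V/def2-TZVP gives gas-phase barriers of 33.9 kcal/mol for the fluoro member and 32.8 kcal/mol for the trimethylsiloxy member.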